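Which groups sit on the reacting atoms? In `C[N:4]=[C:7]=O.C=[C:1](C)[C:6](=O)O>>C=[C:1](C)[C:7](=O)[N:4](C)[C:6](=O)O`, N4 bears a methyl group and is doubly bonded to C7, and C7 also carries a doubly bonded oxygen. In the other molecule, C1 bears a methyl group and a double bond to a methylene end, and C6 is the carbon of a carboxylic acid group attached to C1. Sorted by what happens to the bonds, this step stands with steps that start from two molecules, from a public data set, recomputed at one level, in which likewise a carbon-carbon bond forms, a carbon-nitrogen bond forms, a carbon-carbon bond breaks and a carbon-nitrogen double bond becomes a single bond. Membership goes by the changing bonds and by which of them share an atom, not by what else the molecules bear; the largest member has 10 non-hydrogen atoms.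

What are the two molecules? The one holding N4 and C7, `CN=C=O`, is methyl isocyanate. The one holding C1 and C6, `C=[C:1](C)[C:6](=O)O`, is methacrylic acid, in which the alkene carbon C1 stands directly on the acid carbon C6.

Which bonds change, and between which atoms? C6-C1 breaks, the single bond between the alkene carbon and the acid carbon. C7-C1 forms, between that alkene carbon and the isocyanate carbon. N4-C6 forms, between the isocyanate nitrogen and the acid carbon. N4-C7 drops to a single bond.

How do these changes connect the atoms? Each of C1, C6, N4 and C7 stands in two of the four changing bonds. At the saddle point these reacting atoms form a ring of four atoms, in the order C1, C7, N4, C6.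

What is new in the product, `C=[C:1](C)[C:7](=O)[N:4](C)[C:6](=O)O`? N4 now bears three carbons: its methyl group, C7 and C6. C7 is now an amide carbonyl carbon bearing C1 and N4. C6 is now the carbon of a carbamic acid group bearing N4.

In this class two molecules meet at the saddle point; level, geometries and harmonic frequencies: B3LYP-D3(BJ)/def2-SVP; ideal gases, 298.15 K, 1 atm each; barriers count from the separated molecules. A Gibbs free energy of activation adds to the electronic barrier the changes in zero-point energy, thermal enthalpy and, times minus the temperature, entropy. This step's barrier: 58.0 kcal/mol in electronic energy, 70.6 kcal/mol in free energy; the correction is +12.6 kcal/mol. The entropy term alone comes to +13.6 kcal/mol: at the saddle point two molecules move as one unit, and free motion has turned into vibration. 41 of this class's steps give a median correction of +13.5 kcal/mol; their middle four fifths span +12.0 kcal/mol to +14.2 kcal/mol; the step told here lies inside that range. On a further step of the class add 13.5 kcal/mol to the electronic barrier and keep a margin of 1.5 kcal/mol: that held in at least four of five counted steps. The rule's answer for this step is 71.5 kcal/mol, the calculated barrier 70.6 kcal/mol; they part by 0.9 kcal/mol: inside the margin.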